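I start from the drawing: `C1CC1[N+:1](=[CH2:5])[O-:4].C[C:8]#[C:2]c1ccco1>>C[C:8]1=[C:2](c2ccco2)[O:4][N:1](C2CC2)[CH2:5]1`. Partner A is `[CH2:5]=[N+:1]([O-:4])C1CC1`, which bears N1, O4 and C5, and partner B is `C[C:8]#[C:2]c1ccco1`, which bears C2 and C8. N1 carries a cyclopropyl group and the positive formal charge. O4 carries the negative formal charge. C5 is a methylene end. On the other molecule, C8 carries a methyl group and C2 carries a furan ring. As drawn, from left to right, this step is a 1,3-dipolar cycloaddition of a nitrone to an alkyne. I list the bond changes now. C5 ends up bound to C8 and O4 ends up bound to C2, so a ring closes through N1. Two bonds form: C5-C8 and O4-C2. C5-N1 drops to a single bond, and C2-C8 drops from a triple to a double bond. That leaves me with open questions. Do the bonds change in one stage or in two? Which new bond has come further at the saddle point? Which partner gives electrons? How high is the barrier, and where does the step end?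

I take the stages first. Along the path the bonds change in one stage. So there is one saddle point to examine. The calculation locates it with a single imaginary frequency of 394i cm-1. There the reacting atoms form a ring of five atoms. How long are the new bonds at this point? The optimised structure has lengths of 2.06 Å for C5-C8 and 2.34 Å for O4-C2 at the transition state.

Next I want progress, and I fix my terms: by bond order is meant the Wiberg bond order in the IAO basis, by charge the IAO charge, at B3LYP-D3(BJ)/def2-SVP. C5-C8 has made 41% of its change in bond order at the transition state. O4-C2 has made 21% of its change in bond order. Along the path O4-C2 lags behind C5-C8. Where does this place the saddle point between reactant and product? The saddle point is early.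

Now the electrons. Partner A has given up 0.03 e of charge at the transition state, and partner B has taken up 0.03 e of charge at the transition state.

On to the energy. Here the level is ωB97M-V/def2-TZVP//B3LYP-D3(BJ)/def2-SVP in the gas phase, energies are told in electronic energy and a barrier is measured from the complex of the two partners, save where something else is named. For the climb, the calculation gives a barrier that comes to 20.1 kcal/mol in electronic energy above the complex of the two partners at ωB97M-V/def2-TZVP//B3LYP-D3(BJ)/def2-SVP in the gas phase. That leaves the end of the step, and there I find a -41.4 kcal/mol reaction energy in electronic energy between the minima at the two ends of the path at ωB97M-V/def2-TZVP//B3LYP-D3(BJ)/def2-SVP in the gas phase.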